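`C[SiH:5](C)[O:2]/[CH:1]=[CH:9]\[CH:7]=[N:6]\c1ccccc1>>C[SiH:5](C)[N:6](c1ccccc1)/[CH:7]=[CH:9]\[CH:1]=[O:2]`

`COC(OC)/[N:6]=[CH:7]/[CH:9]=[CH:1]\[O:2][SiH:5](C)C>>COC(OC)[N:6](/[CH:7]=[CH:9]\[CH:1]=[O:2])[SiH:5](C)C`

Taken from left to right as drawn, each of the two reactions is a 1,5-shift of a silyl group from oxygen to nitrogen.

The one change between the two structures is the group on N6: the phenyl member has a phenyl ring there, and the dimethoxymethyl member has a carbon bearing two methoxy groups and a hydrogen. The left-hand side of each reaction is an open chain of the atoms O2, C1, C9, C7 and N6, with the dimethylsilyl group on O2. The right-hand side is the same chain with the dimethylsilyl group on N6, and O2 is now a carbonyl oxygen on C1. For both members, the right-hand side has the new N6-Si5 bond, and the O2-Si5 bond is lost. Along the chain, C1-O2 rises to a double bond, and so does C7-C9. N6-C7 drops to a single bond, and so does C9-C1. The varied group stands directly on N6, an atom whose bonds change, on both sides of each reaction. On the left-hand side, N6 shares its double bond with C7 and has no bond to silicon; on the right-hand side, the varied group shares N6 with Si5 and C7. In the phenyl member a ring carbon is the atom bonded to N6, with the other ring atoms further off. In the dimethoxymethyl member that atom is the carbon bearing the methoxy groups, whose oxygens are further off.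

A difference of 1.0 kcal/mol or less is too close to call; above that, the lower reaction energy is the more negative or less positive one; a reaction energy is, for both members, the difference between the reactant and the product, each at its lowest located minimum, left-hand side subtracted from right-hand side; only the kind of energy changes; level and medium stay B3LYP-D3(BJ)/def2-SVP and the gas phase; neither kind of energy has structures of its own: structures and harmonic frequencies are those of B3LYP-D3(BJ)/def2-SVP; in the free energies the temperature is 298.15 K and each molecule is an ideal gas at 1 atm.

The phenyl member's reaction energy in electronic energy amounts to 1.7 kcal/mol, the dimethoxymethyl member's to -1.6 kcal/mol; the difference comes to 3.3 kcal/mol, and the lower value belongs to the dimethoxymethyl member.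

In free energy the phenyl member shows a reaction energy of 3.0 kcal/mol, the dimethoxymethyl member one of -0.2 kcal/mol; the dimethoxymethyl member's reaction energy is the lower of the two, by 3.2 kcal/mol.

On paper, the dimethoxymethyl member's reaction forwards and the phenyl member's backwards add up to an exchange, whose energy is the dimethoxymethyl member's reaction energy less the phenyl member's.

From electronic energy to free energy, +1.3 kcal/mol is the shift of the phenyl member's reaction energy and +1.4 kcal/mol that of the dimethoxymethyl member's; the difference reads -3.3 kcal/mol in electronic energy and -3.2 kcal/mol in free energy and so changes by 0.1 kcal/mol.

From 35 reactions of this class 32 pairs were formed and counted: the median sizes are 1.3 kcal/mol for the shift of a reaction energy and 0.2 kcal/mol for the change of a difference; in eight pairs out of ten the change stays at 0.6 kcal/mol or less; ranking is possible in electronic energy for 20 pairs: in free energy the ranking comes out the same in 17, opposite in none, too close to call in 3; the pairs counted for the class include this pair.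

If a further pair from the class is to be judged, carry the difference in electronic energy over unchanged; eight times out of ten the difference in free energy lies within 0.6 kcal/mol of that; in 17 of the 20 ranked pairs the lower member stays the same; one reaction energy alone shifts by 1.3 kcal/mol in the median, at least double the 0.2 kcal/mol of a difference; the counts compare one setting with the other and give no verdict on the harmonic treatment.

This pair: a change of 0.1 kcal/mol in the difference, within the 0.6 kcal/mol that covers eight pairs in ten; in electronic energy as in free energy, the lower reaction energy belongs to the dimethoxymethyl member.

How often such an estimate holds was counted on some computed cases of the class; for further cases it may hold less often.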